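A: Start with the groups next to the metal. `C=CC[C@@]1(C)C(=O)S[C@H](C)[C:5]1=[O:4].[RuH:3]<-1<-2<-3<-4<-56(<-[c]7(C)[cH]5[c]4(C)[cH]1[c]2([cH]37)C)<-[NH2:6]CC[N]6S(=O)(=O)c1ccc(cc1)C>>C=CC[C@@]1(C)C(=O)S[C@H](C)[C@@H:5]1[OH:4].[Ru:3]<-1<-2<-3<-4<-56([NH:6]CC[N]6S(=O)(c6ccc(cc6)C)=O)<-[c]6(C)[cH]1[c]2(C)[cH]5[c]4([cH]36)C`. What sits on Ru3?

B: The ligands on Ru3 at the start include mesitylene and a tosylated ethylenediamine. Besides those, H3 sits on Ru3, and H6 sits on N6, the diamine nitrogen bound to the metal.

A: What lies behind the geometries and energies here?

B: The energies and geometries come from OrbMol v2 (a neural network potential).

A: What do the marks around the metal stand for?

B: An arrow shows a ligand atom that lends electrons to the metal, and arrows from neighbouring carbons stand for one side-on hold.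

A: The partner is a ketone: C5 and O4 form its carbonyl, inside a ring that also holds sulfur and a thioester carbonyl. One ring carbon next to C5 carries a methyl and an allyl group, and the sulfur-bearing carbon on the other side of C5 carries a methyl group. What happens between the partners?

B: At the start and at the end the two molecules lie together as one complex. In the drawing C5-H3 and O4-H6 form, and Ru3-H3 and N6-H6 break.

A: How does a chemist class that?

B: The step is the reduction of a carbonyl group by a ruthenium hydride and the amine bound beside it.

A: Now the forecast.

B: The forecaster was given the structures, the type of step, the method and a remark on the start, but no number. The forecaster judged the hydride on Ru3 strongly hydridic, with the electron-rich mesitylene ring and the anionic sulfonamide nitrogen pushing density onto the metal. It reasoned that the carbonyl at C5 was a good acceptor, activated by its strained ring and by the electron-withdrawing thioester carbonyl and sulfur-bearing carbon. It expected a concerted, asynchronous outer-sphere transfer, with H3 reaching C5 first and O4 taking up H6 late as the oxygen gained charge. It judged that the methyl and allyl groups on the quaternary carbon would raise the barrier slightly, that the activated carbonyl would offset this, and that a hydrogen bond from N6-H6 to O4, already present in the first minimum, would keep the climb modest. It reasoned that losing the carbonyl pi bond favoured the products (a mistake, as that loss itself costs energy and the gain comes from the new C-H and O-H bonds) while breaking the metal hydride cost energy, which left the step slightly uphill despite nitrogen donation stabilising the amido complex. With such an activated acceptor, it expected an early to middling saddle point, with H3 still far from C5 and the Ru3-H3 bond stretched only modestly.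

A: What did the calculation find at the saddle point?

B: At the transition state C5-H3 stands at 1.19 Å, and Ru3-H3 is 2.05 Å at the transition state. At the saddle point O4-H6 comes to 1.38 Å, and N6-H6 comes to 1.15 Å at the transition state. O4-C5 is 1.32 Å in the transition state, and Ru3-N6 comes to 2.10 Å in the transition state. The angle Ru3-H3-C5 measures 155° in the transition state, and the angle N6-H6-O4 measures 166° at the saddle. The hydride still bridges metal and carbon at the saddle point, nearer to carbon, while the proton is on the move.

A: And the first and second minima?

B: No bond lengths are given for the start and the end, as too few were checked.

A: Could the hydride go first and stop?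

B: A stop on the way, at an ion pair in which only the hydride has moved, is not ruled out by this method, and it would mean a second saddle point.

A: And the energies?

B: OrbMol v2 was fitted to ωB97M-V/def2-TZVPD; a small network taught at this level on similar steps corrected the electronic energies. Zero-point energy is missing from the electronic energies, and a hydrogen moves in this step. Counting starts at the starting minimum, in gas-phase electronic energy. The path demands a climb of 17.3 kcal/mol to the saddle point. The barrier counts from one arrangement and conformer of the partners, and a lower one is not ruled out. The second minimum sits 6.1 kcal/mol above the first.

A: How did the forecast fare on those energies?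

B: On the barrier the forecaster gave 9.0 kcal/mol, which is 8.3 kcal/mol too low. On the end minus the start the forecaster gave 3.0 kcal/mol, which is 3.1 kcal/mol too low.

A: And on the geometry?

B: On C5-H3 at the saddle point the forecaster gave 1.55 Å, which is 0.36 Å too long. The guess for Ru3-H3 in the transition structure, 1.70 Å, turned out 0.35 Å too short.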